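Given `C[N+:5](C)([O-:3])[CH2:1][C:2]#[C:6]c1cccc(Cl)c1>>C[N:5](C)[O:3][C:6](c1cccc(Cl)c1)=[C:2]=[CH2:1]`, where C6-O3 has to form and C1-N5 has to break, how high is the barrier of this step?

The step drawn here, read from left to right, is a [2,3] shift of propargylamine N-oxides to O-allenyl hydroxylamines. Let us begin with the reactant. N5 carries a positive formal charge and four substituents: two methyl groups, the oxygen O3 with its negative formal charge, and the methylene carbon C1. C1 is joined to C2, and C2 is triply bonded to C6. C6 is the alkyne carbon at the far end of the chain, and it bears a phenyl ring with a chlorine in the meta position. In the product, O3 bridges C6 and N5, and N5 is a neutral nitrogen with no bond to C1. Both formal charges are gone. Along the carbon chain, C2-C1 rises to a double bond, and C6-C2, triple in the reactant, is double in the product. C2 now bears two double bonds, and C6, C2 and C1 form an allene with a methylene end at C1 and with O3 and the ring on C6.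

Harmonic frequencies, geometries and energies all come from B3LYP-D3(BJ)/def2-SVP, gas phase; both barriers are heights above the reactant at its lowest located minimum; throughout this class one molecule passes through the saddle point. No vibration is ever at rest; what all of them keep at absolute zero is the zero-point energy, and its change enters the barrier. With zero-point energy the barrier of this step reads 10.6 kcal/mol, in electronic energy 12.2 kcal/mol: they differ by the correction, -1.6 kcal/mol. The median of the corrections over 36 counted steps of this class is -1.7 kcal/mol; between -1.8 kcal/mol and -1.6 kcal/mol lie four of five; the step told here lies at the upper end of that range. Take 1.7 kcal/mol off a further step's electronic barrier to estimate its barrier with zero-point energy; of the class's counted steps at least four in five lay within the margin, 0.1 kcal/mol. Checked on this step itself: 10.5 kcal/mol from the rule, 10.6 kcal/mol from the calculation, a distance of 0.1 kcal/mol, inside the margin. This step's electronic barrier is better taken from ωB97M-V/def2-TZVP, which on the same geometries gives 21.7 kcal/mol.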